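Drawn with labels on the reacting atoms, `C[CH:10]=[CH2:12].O[CH2:6][CH:13](O)[OH:9]>>O[CH:13]=[O:9].C[CH:10]([CH3:12])[CH2:6]O` is the first reaction, and `N[CH2:5][CH:7]=O.C=[CH:1][NH2:8]>>C=[CH:1][CH2:5]N.O=[CH:7][NH2:8]` is the second reaction. The first reaction takes two molecules. One is propene, `C[CH:10]=[CH2:12]`, a three-carbon alkene whose double bond joins C10, the carbon bearing the methyl group, to the terminal methylene carbon C12. The other, `O[CH2:6][CH:13](O)[OH:9]`, is a two-carbon triol: C6 is a methylene carbon with one hydroxyl group, and C13 is a carbon with two hydroxyl groups, one of them written out as O9 with its hydrogen H9. Counted off the drawing, propene has six carbon-hydrogen bonds, and the triol has three carbon-hydrogen and three oxygen-hydrogen bonds. Two bonds form and two break. H9-C12 forms and C6-C10 forms; O9-H9 breaks and C13-C6 breaks. Hydrogen H9 thus goes from oxygen O9 to the terminal carbon C12, and C6 with its hydroxyl group goes from C13 to the alkene carbon C10. C10-C12 drops to a single bond, and C13-O9 rises to a double bond. Read round, C10, C12, H9, O9, C13 and C6 form a ring of six atoms at the transition state. On the right stand formic acid, `O[CH:13]=[O:9]`, in which C13 keeps its remaining hydroxyl group and holds O9 as carbonyl oxygen, and the branched alcohol isobutanol, `C[CH:10]([CH3:12])[CH2:6]O`, in which C10 carries three carbon groups: the methyl group it had from the start, a new methyl group built on C12, and the hydroxymethyl group around C6. The alkene is gone, a carbonyl group has appeared, and the two carbons of the triol have parted. The level is ωB97M-V/def2-TZVP on geometries from B3LYP-D3(BJ)/def2-SVP in the gas phase throughout; each barrier is counted from the separated molecules. A frequency calculation at B3LYP-D3(BJ)/def2-SVP gives the zero-point and thermal terms; the temperature is 298.15 K. The barrier of the first reaction, kind by kind, in kcal/mol: 83.8 (electronic energy), 81.0 (with zero-point energy), 80.7 (enthalpy), 92.8 (free energy, harmonic, 1 atm), 91.3 (free energy, low modes after Grimme, 1 M).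

The second reaction starts from aminoacetaldehyde, `N[CH2:5][CH:7]=O`, and vinylamine, `C=[CH:1][NH2:8]`. In aminoacetaldehyde the methylene carbon C5 carries an amino group and is bonded to the aldehyde carbon C7. In vinylamine the alkene carbon C1 carries the amino nitrogen N8, and a terminal methylene group completes the double bond. Counted off the drawing, each of the two molecules has three carbon-hydrogen and two nitrogen-hydrogen bonds. Again two bonds form and two break. C5-C1 forms and C7-N8 forms; C5-C7 breaks and N8-C1 breaks. C5 with its amino group thus goes from the aldehyde carbon to the alkene carbon C1, and N8 goes from C1 to C7. Read round, C5, C1, N8 and C7 form a ring of four atoms at the transition state. No hydrogen changes partner: the two on N8 stay on N8, the two on C5 stay on C5, and the one on C7 stays on C7. On the right stand allylamine, `C=[CH:1][CH2:5]N`, in which C1 remains in its double bond and is bonded to C5, and formamide, `O=[CH:7][NH2:8]`, in which C7 keeps its carbonyl oxygen and has N8 as its neighbour. The carbon-carbon double bond of vinylamine and the carbon-oxygen double bond of the aldehyde group reappear in the products as drawn. The second reaction's barrier in kcal/mol: electronic energy 83.6; with zero-point energy 84.1; enthalpy 83.2; free energy (harmonic, 1 atm) 96.4; free energy (low modes after Grimme, 1 M) 94.7.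

Each left-hand side in the drawings counts two molecules, propene with the triol and aminoacetaldehyde with vinylamine. From 1 atm to 1 M both free-energy barriers fall by 1.9 kcal/mol at 298.15 K (RT ln 24.46): in each reaction two molecules become one saddle point. The low modes' treatment after Grimme moves the first reaction's barrier by about +0.4 and the second's by about +0.1 kcal/mol in the last step, apart from the standard state.

Across the two drawings, a methylene carbon with a group on oxygen or nitrogen changes partner. In the propene reaction C13-C6 breaks and C6-C10 forms, and the hydroxymethyl group passes from a carbon bearing oxygen to a carbon of an alkene. In the vinylamine reaction C5-C7 breaks and C5-C1 forms, and the aminomethyl group likewise passes from a carbon bearing oxygen to a carbon of an alkene. Each right-hand side holds a one-carbon carbonyl compound, formic acid in one case and formamide in the other; beside it stands isobutanol, an alcohol, or allylamine, an amine. The drawings part at the alkene. In the propene reaction C10-C12 drops to a single bond, and no alkene remains on the right. In the vinylamine reaction a carbon-carbon double bond is present on both sides. The carbonyl group differs too. In the propene reaction C13-O9 rises to a double bond. In the vinylamine reaction C7 holds its carbonyl oxygen on both sides. The ring of reacting atoms counts six in one drawing and four in the other, and nitrogen stands among the reacting atoms of the vinylamine reaction alone. Read across the two drawings, in the first reaction a hydrogen is among the atoms whose bonds form or break, in the second reaction none is; both start from two molecules and end as two; the two are paired because their electronic barriers lie within 5.0 kcal/mol, their heavy atoms within three, they share no molecule and are not of one class. In electronic energy the two barriers lie within 1.0 kcal/mol of each other; in free energy (low modes after Grimme, 1 M) the second reaction's is the higher by 3.4 kcal/mol. Zero-point energy gives -3.3, the step to enthalpy +0.6, the step to free energy -1.1 and the last step +0.2 kcal/mol to the first reaction's barrier less the second's: in sum -3.6 kcal/mol, from +0.2 kcal/mol in electronic energy to -3.4 kcal/mol in free energy (low modes after Grimme, 1 M); a plus raises the first reaction's barrier against the second's. The largest of the four parts is that of zero-point energy; in 81 of every 100 pairs of this kind (a hydrogen at the changing bonds in one reaction alone; both from two molecules to two) drawn as this one is, computed alike, in which one step leads at all, the same step leads; zero-point energy and the step to enthalpy pull against each other. Zero-point energy shifts the first reaction's barrier by -2.8 and the second reaction's by +0.5 kcal/mol; 3.3 kcal/mol lies between the two steps, and the lower one is the first reaction's. O9-H9 is the hydroxyl bond that the triol carries at C13, the carbon joined to C6 in the drawing. Counted over both drawings, above 2,500 cm-1 the first reaction has twelve modes in the two separate molecules and eleven at the saddle point, the second ten and ten; in both the first count equals the number of bonds to hydrogen atoms; O9-H9, the one bond to hydrogen that breaks in the first reaction, stands beside one such mode that is missing at its saddle point; the second reaction has no bond to hydrogen that breaks and keeps every such mode. Split between those bonds to hydrogen and everything else, the modes above 2,500 cm-1 move the first reaction's barrier by -5.6 and the second's by -0.9 kcal/mol: the first reaction's part is the lower by 4.7 kcal/mol; all other modes together move the first's by +2.8 and the second's by +1.4 kcal/mol. With a hydrogen passing from oxygen to carbon in one drawing and heavy atoms alone changing partners in the other, in this pair, as in 88 of 100 of its kind, the lower zero-point step is that of the reaction with a hydrogen among the atoms whose bonds form or break; here every pair of the kind is counted, whichever step leads, and only the two zero-point steps are compared. The modes above 2,500 cm-1 are the stretches of the bonds to hydrogen; in the first reaction the hydrogen whose bond breaks has no such stretch at the saddle point, and that stretch's zero-point energy comes off the barrier; all other modes together take back 1.4 kcal/mol of the 4.7 kcal/mol that the modes above 2,500 cm-1 put between the two zero-point steps.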